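`c1ccc([CH:6]=[N+:5]=[N-:1])cc1.FC(F)(F)[C:8]#[CH:4]>>FC(F)(F)[C:8]1=[CH:4][N:1]=[N:5][C@@H:6]1c1ccccc1`

`COc1ccc([CH:6]=[N+:5]=[N-:1])cc1.FC(F)(F)[C:8]#[CH:4]>>COc1ccc([C@H:6]2[N:5]=[N:1][CH:4]=[C:8]2C(F)(F)F)cc1`

Taken from left to right as drawn, each of the two reactions is a 1,3-dipolar cycloaddition of a diazo compound to an alkyne.

The phenyl member and the 4-methoxyphenyl member share one partner on the left-hand side: the alkyne, with a trifluoromethyl group on C8 and a hydrogen on C4. Beside it stands a diazo compound, a chain of C6, N5 and N1, with a formal plus charge on N5 and a formal minus charge on N1. C6 carries one hydrogen and an aromatic ring. The right-hand side of each reaction is a single molecule with a ring of five atoms, running C6, C8, C4, N1, N5 and back to C6.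

Two bonds form: C6-C8 is a new bond, and N1-C4 is a new bond. C6-N5, a double bond on the left-hand side, drops to a single bond. C8-C4, a triple bond on the left-hand side, is a double bond on the right-hand side. The formal charges on N5 and N1 are gone.

The one change from member to member is on the aromatic ring. The phenyl member has a hydrogen at the ring carbon opposite the one bonded to C6, and the 4-methoxyphenyl member has a methoxy group there. On both sides of each reaction the aromatic ring sits directly on C6, an atom whose bonds change. The methoxy group stands across that ring from C6, on an atom whose bonds stay as drawn.

Reactants and products keep the structures optimised at B3LYP-D3(BJ)/def2-SVP, where their harmonic frequencies are computed as well; what is compared throughout is the reaction energy at B3LYP-D3(BJ)/def2-SVP in the gas phase; right-hand side less left-hand side, taken between the separate, relaxed molecules of the two sides: that is either member's reaction energy; a difference of 1.0 kcal/mol or less is too close to call; above that, the lower reaction energy is the more negative or less positive one; zero-point correction means adding, for each molecule, the energy that its harmonic vibrations keep at absolute zero.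

Taken in electronic energy, the reaction energy is -54.5 kcal/mol in the phenyl member's case and -55.6 kcal/mol in the 4-methoxyphenyl member's; the difference comes to 1.1 kcal/mol, and the lower value belongs to the 4-methoxyphenyl member.

In the zero-point-corrected energy the phenyl member shows a reaction energy of -50.1 kcal/mol, the 4-methoxyphenyl member one of -51.2 kcal/mol: the 4-methoxyphenyl member is lower in reaction energy by 1.1 kcal/mol.

The 4-methoxyphenyl member's reaction energy less the phenyl member's equals the energy of an exchange on paper, in which the 4-methoxyphenyl member's reaction runs forwards and the phenyl member's backwards.

The step from electronic energy to the zero-point-corrected energy changes the reaction energy of the phenyl member by +4.4 kcal/mol and that of the 4-methoxyphenyl member by +4.4 kcal/mol; the difference is -1.1 kcal/mol both times: unchanged to the tenth.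

Within the class (566 counted pairs from 491 reactions), the median sizes are 4.8 kcal/mol for the shift of a reaction energy and 0.2 kcal/mol for the change of a difference; in eight pairs out of ten the change stays at 0.5 kcal/mol or less; of 448 pairs with a lower member in electronic energy, that member is still the lower in the zero-point-corrected energy in 440, the other one in none, and the call is too close in 8; this pair was itself counted for the class.

For a pair of the class that was not counted, take the difference as it stands in electronic energy and use that value in the zero-point-corrected energy: eight pairs out of ten stay within 0.5 kcal/mol; in 440 of the 448 ranked pairs the lower member stays the same; one reaction energy alone shifts by 4.8 kcal/mol in the median, at least double the 0.2 kcal/mol of a difference; the 0.5 kcal/mol reflects how the differences scatter, not how accurate the harmonic treatment is.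

The rule holds exactly here: the difference is the same to the tenth at both settings; the 4-methoxyphenyl member stays the lower member, in electronic energy and in the zero-point-corrected energy.

How often such an estimate holds was counted on some computed cases of the class; for further cases it may hold less often.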